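`C1C[CH2:5][N:2]1[OH:8].[NH:7]=[CH2:1]`

The hydroxyl group sits on N2, the nitrogen of a four-membered ring, and O8 of that group carries H8. C5 is the ring methylene next to N2. The partner is an imine: a methylene end, C1, double-bonded to N7, which carries one hydrogen. The reaction as drawn is `C1C[CH2:5][N:2]1[OH:8].[NH:7]=[CH2:1]>>C(C[CH2:5][CH2:1][NH2:7])[N:2]=[O:8]`.

Which bonds have to change? Two bonds form, C5-C1 and N7-H8, and two break, C5-N2 and O8-H8. N2-O8 rises to a double bond and C1-N7 drops to a single bond. The four-membered ring opens into a chain with N7 at one end and N2 double-bonded to O8 at the other.

What would one expect from these structures alone? The forecaster reasoned that opening the ring should pull the barrier down. It reasoned that trading a carbon-nitrogen bond for a carbon-carbon bond would be a heavy reorganization, so the step should still come at a cost. The forecaster expected the light hydrogen to move first, so O8-H8 should change before C5-N2. The forecaster judged the heavy-atom changes to be the demanding part and expected a central transition state. The forecaster expected a single stage through one transition state, with no charge-separated intermediate.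

Now to the calculation. What follows is electronic energy at B3LYP-D3(BJ)/def2-SVP in the gas phase wherever nothing else is named, with each barrier counted from the complex of the two partners. By bond order is meant the Wiberg bond order in the IAO basis.

Where do H8 and C5 stand at the first point to look at? 24% into the stretch of the path in which the bonds change, the electronic energy at B3LYP-D3(BJ)/def2-SVP in the gas phase stands at 48.4 kcal/mol above the complex of the two partners; C5-C1 is 2.59 Å long (bond order 0.08), N7-H8 is 1.38 Å long (0.34), C5-N2 is 2.06 Å long (0.69), O8-H8 is 1.13 Å long (0.54).

Where does the transition state lie? The transition state lies at 31% of the stretch of the path in which the bonds change. The blind forecast that the transition state would be central holds: the four forming and breaking bonds have made 49% of their change in bond order at the transition state, on average: by that measure (under 40% early, over 60% late) it is central; where it lies on the way, in per cent of the stretch, is another measure.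

How high is that transition state? The calculation arrives at a barrier in electronic energy above the complex of the two partners at ωB97M-V/def2-TZVP//B3LYP-D3(BJ)/def2-SVP in the gas phase that comes to 64.1 kcal/mol. Beside it stands a barrier in electronic energy above the complex of the two partners at B3LYP-D3(BJ)/def2-SVP in the gas phase that comes to 54.3 kcal/mol. The blind forecast of 30.0 kcal/mol for the barrier in electronic energy above the complex of the two partners at B3LYP-D3(BJ)/def2-SVP in the gas phase was 24.3 kcal/mol too low.

Do the bonds change together or one after the other? Along the path C5-N2 changes before C5-C1, and along the path O8-H8 changes before C5-C1. On the sequence of the two breaking bonds: the blind forecast that O8-H8 would change before C5-N2 along the path gets no firm call, as the numbers point both ways: the bond orders lean for it and put O8-H8 ahead, but at the first point C5-N2 is the more stretched of the two. The forecast that the path would run in one stage holds: along the path the bonds change in one stage.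

Further along, where have C5-C1 and O8-H8 got to? 49% into the stretch of the path in which the bonds change, the electronic energy at B3LYP-D3(BJ)/def2-SVP in the gas phase stands at 47.8 kcal/mol above the complex of the two partners; C5-C1 is 2.41 Å long (bond order 0.47), N7-H8 is 1.04 Å long (0.80), C5-N2 is 2.29 Å long (0.24), O8-H8 is 1.73 Å long (0.09).

At 49% of that stretch the path is not yet at its end: the energy there lies 64.6 kcal/mol above the minimum at the product end of the path. The calculation gives a -16.8 kcal/mol reaction energy in electronic energy between the minima at the two ends of the path at B3LYP-D3(BJ)/def2-SVP in the gas phase.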